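The benzyl group on the purine, its thienyl group and the tert-butyl groups of the bipyridine stay untouched on both sides of the step. The exam step takes an iodopurine and a bipyridine copper methoxide complex to their adduct at copper: `c1ccc(Cn2cnc3c2nc(-c2cccs2)n[c:2]3[I:1])cc1.[Cu:3]<-1(<-[n]2ccc(C(C)(C)C)cc2-c2[n]1ccc(c2)C(C)(C)C)[O:4]C>>[Cu:3]<-1([O:4]C)([c:2]2c3c(n(cn3)Cc3ccccc3)nc(-c3sccc3)n2)([I:1])<-[n]2c(-c3cc(cc[n]31)C(C)(C)C)cc(C(C)(C)C)cc2`. An arrow in the drawing is a bond whose two electrons come from the ligand. In the starting complex Cu3 carries di-tert-butylbipyridine and methoxide. At the start the two molecules make up one complex. At the start the aryl halide lies beside the complex and is not bound to Cu3, so the barrier holds its whole approach. The step is the cleavage of an aryl-halogen bond at a neutral copper complex, an oxidative addition. As drawn, Cu3-C2 and Cu3-I1 form, and C2-I1 breaks. OrbMol v2 (a neural network potential) supplied both energies and geometries. The complex was taken as a singlet at all three points.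

The forecaster saw the drawing, the kind of step, the method and a note on the starting form, and no number. The forecaster judged Cu3 fairly electron-rich, with the bipyridine donors and the methoxide pushing charge onto it and the tert-butyl groups adding a little, and it reasoned that this favoured donation from the metal into the antibonding orbital of C2-I1. It also reasoned that C2, on an electron-poor fused diazine ring beside a ring nitrogen, was unusually receptive, and that the weak carbon-iodine bond ought to break fairly easily. Against this, it judged that copper holds its filled shell tightly and resists giving up electrons to reach a crowded product. It further reasoned that contact between the arene and the complex in the starting minimum had to be partly given up and that the bent saddle had to distort the complex, which led it to a moderate but real barrier. It expected the new bonds at Cu3 barely to repay the broken bond and the promotion of the metal, leaving the product modestly uphill, with the electron-poor aryl group keeping this from being worse. The forecaster reasoned that an uphill step gave a somewhat late saddle, with Cu3-C2 nearly formed and C2-I1 well stretched.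

The calculated path comes next. OrbMol v2 approximates ωB97M-V/def2-TZVPD; a small network trained at this level on similar steps corrected its electronic energies. Zero-point energy is left out of the electronic energies. Gas-phase electronic energy is meant, measured from the first minimum. The path crosses a saddle point 24.3 kcal/mol above the start. The start is one located arrangement of the partners, in one conformer, which need not be the lowest. The step ends 14.8 kcal/mol above its start. The finish then needs 9.5 kcal/mol for the reverse step. On the barrier the forecaster offered 23.0 kcal/mol, which is 1.3 kcal/mol too low. The guess for the end minus the start, 6.0 kcal/mol, proved 8.8 kcal/mol too low.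

The geometry completes the answer. At the outset C2-I1 is 2.09 Å, at the top 2.34 Å, at the finish 3.11 Å. Cu3-C2 is 2.03 Å at the top and 1.88 Å at the finish. At the top Cu3-I1 is 2.56 Å, at the finish 2.50 Å. Cu3-O4 runs from 1.92 Å at the top to 1.86 Å at the finish. The angle C2-Cu3-I1 is 60° at the top and 89° at the finish. The angle O4-Cu3-C2 is 85° at the top and 78° at the finish. On Cu3-C2 at the transition state the forecaster said 2.00 Å, which is 0.03 Å too short. The forecast of 2.42 Å for C2-I1 at the saddle lay 0.08 Å too long. Just this step of the cycle was calculated. At the end of this step one nitrogen of the chelating ligand is held only loosely by copper.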